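The question asks what the barrier of the step below is, given that one saddle point can be quoted as several different numbers.

The reaction as drawn is `C[S:8]C.C1C[CH:6]([F:3])C1>>C[S+:8](C)[CH:6]1CCC1.[F-:3]`. On the left, S8 carries two methyl groups and bears no charge. The second molecule is a four-membered carbon ring with one fluorine substituent. C6 is the ring carbon that holds F3 and one hydrogen, and a methylene group stands on either side of it. On the right, S8 carries three carbon substituents, the two methyl groups and C6, and a formal positive charge, while F3 stands alone as an anion with a formal negative charge. The new bond S8-C6 forms and C6-F3 breaks, and these are the only two bonds that change. Two neutral molecules thus become a pair of ions.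

As drawn, from left to right, this step is a bimolecular alkylation of a sulfide by an alkyl halide to a sulfonium salt.

Three things are open. How high does the saddle point stand above the separated molecules? How much does that number change with the level of theory while the structures stay fixed? How much does it change with the medium around the molecules? One further question concerns the other end of the path: where does the step lead?

Unless something else is named, an energy here is an electronic energy at ωB97M-V/def2-TZVP on geometries from B3LYP-D3(BJ)/ma-def2-SVP (with p functions on hydrogen) in a conductor-like polarizable continuum model of acetonitrile, and a barrier is counted from the separated molecules; the geometries were optimised in that medium too.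

For this step the calculation finds a barrier of 39.0 kcal/mol in electronic energy above the separated molecules at ωB97M-V/def2-TZVP//B3LYP-D3(BJ)/ma-def2-SVP (with p functions on hydrogen) in a conductor-like polarizable continuum model of acetonitrile. That number carries four choices: a kind of energy, a zero, a level and a medium.

Now the structures stay as they are and the level alone is varied. What does each level give for the same saddle point?

Keeping the structures of the saddle point and of the minima on both sides as B3LYP-D3(BJ)/ma-def2-SVP (with p functions on hydrogen) gave them, the barrier in electronic energy above the separated molecules in a conductor-like polarizable continuum model of acetonitrile is 30.9 kcal/mol at B3LYP-D3(BJ)/ma-def2-SVP (with p functions on hydrogen), 41.8 kcal/mol at M06-2X/def2-TZVP, 37.5 kcal/mol at PBE0-D3(BJ)/def2-TZVP, 40.3 kcal/mol at ωB97X-D/def2-TZVP and 39.0 kcal/mol at ωB97M-V/def2-TZVP.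

The medium comes next, and three media can be set side by side. Going from the gas phase to a conductor-like polarizable continuum model of dichloromethane at B3LYP-D3(BJ)/ma-def2-SVP (with p functions on hydrogen), both on the geometries optimised in a conductor-like polarizable continuum model of acetonitrile, in electronic energy, lowers the barrier, counted from the separated molecules, by 14.0 kcal/mol. For the second medium, going from the gas phase to a conductor-like polarizable continuum model of acetonitrile at B3LYP-D3(BJ)/ma-def2-SVP (with p functions on hydrogen), both on the geometries optimised in a conductor-like polarizable continuum model of acetonitrile, in electronic energy, lowers the barrier, counted from the separated molecules, by 15.7 kcal/mol. For the third, going from the gas phase to a conductor-like polarizable continuum model of water at B3LYP-D3(BJ)/ma-def2-SVP (with p functions on hydrogen), both on the geometries optimised in a conductor-like polarizable continuum model of acetonitrile, in electronic energy, lowers the barrier, counted from the separated molecules, by 16.0 kcal/mol.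

That leaves the end of the path, with the sulfonium ion and the fluoride ion as drawn on the right.

The step has a reaction energy in electronic energy between the minima at the two ends of the path at B3LYP-D3(BJ)/ma-def2-SVP (with p functions on hydrogen) in a conductor-like polarizable continuum model of acetonitrile that comes to 10.1 kcal/mol.

It has a reaction energy in electronic energy between the minima at the two ends of the path at ωB97M-V/def2-TZVP//B3LYP-D3(BJ)/ma-def2-SVP (with p functions on hydrogen) in a conductor-like polarizable continuum model of acetonitrile that comes to 14.1 kcal/mol.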